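`COC(=O)c1ccc(/[CH:7]=[CH:2]\[CH2:1][N:4]=[N+:3]=[N-:5])cc1>>COC(=O)c1ccc([C@H:7]([CH:2]=[CH2:1])[N:5]=[N+:3]=[N-:4])cc1`

`CC(C)(C)/[CH:7]=[CH:2]\[CH2:1][N:4]=[N+:3]=[N-:5]>>CC(C)(C)[C@H:7]([CH:2]=[CH2:1])[N:5]=[N+:3]=[N-:4]`

The two reactions drawn here belong to one class: read from left to right, each is a [3,3]-sigmatropic shift of an allylic azide (Winstein rearrangement).

The same atoms do the work in both reactions and carry the same labels: C1, C2 and C7 of the allyl chain, and N4, N3 and N5 of the azide. In each starting material, C1 is a methylene carbon bonded to N4, the azide nitrogen attached to the chain. N3 is the middle nitrogen and N5 the free end. C2 is bonded to C1 and joined to C7 by the double bond.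

In each reaction one bond forms and one breaks. N5-C7 forms, tying the free end of the azide to the alkene carbon at the other end of the chain, and N4-C1 breaks. Along the chain, C1-C2 rises to a double bond and C2-C7 drops to a single bond.

The one change between the two reactions is the group on C7, the carbon that takes up the new bond to nitrogen. In the 4-(methoxycarbonyl)phenyl member, C7 carries a benzene ring, and the ring bears the ester group on the carbon opposite the point of attachment. In the tert-butyl member, C7 carries a carbon with three methyl groups on it. Either way, the group sits directly on a reacting atom.

Each product is again an azide, now attached to the chain at C7 through N5, with N4 as the free end and N3 in the middle. C7 bears the azide, a hydrogen, its member's group and a vinyl group made of C2 and C1, with C1 as the terminal methylene. As drawn, C7 is a stereocentre.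

For either member a barrier is the height above the reactant at its lowest located minimum; at 1.0 kcal/mol or less a gap counts as too close to call; all barriers here are electronic energies in the gas phase; the energies at both levels rest on the geometries optimised at B3LYP-D3(BJ)/def2-SVP.

For the 4-(methoxycarbonyl)phenyl member the barrier at M06-2X/def2-TZVP is 29.4 kcal/mol, for the tert-butyl member it is 27.0 kcal/mol, a gap of 2.4 kcal/mol with the tert-butyl member as the lower.

The 4-(methoxycarbonyl)phenyl member comes to a barrier of 28.4 kcal/mol at ωB97M-V/def2-TZVP, the tert-butyl member to one of 26.4 kcal/mol; between the two lies a gap of 2.0 kcal/mol, the tert-butyl member being the lower.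

Set against M06-2X/def2-TZVP, ωB97M-V/def2-TZVP moves the 4-(methoxycarbonyl)phenyl member's barrier by -1.0 kcal/mol and the tert-butyl member's by -0.6 kcal/mol: the gap (the tert-butyl member's barrier less the 4-(methoxycarbonyl)phenyl member's) goes from -2.4 kcal/mol to -2.0 kcal/mol and so moves by 0.4 kcal/mol.

Over 107 counted pairs, made of 83 reactions of this class, by size, the median move is 0.9 kcal/mol for a barrier and 0.3 kcal/mol for a gap, and eight gaps of ten move by 0.4 kcal/mol or less; 89 of the pairs have a gap that is called at M06-2X/def2-TZVP: at ωB97M-V/def2-TZVP the order is kept in 89 of these, turned round in none and too close to call in none; this pair is among those counted.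

Where a further pair of the class comes in, the estimate of the gap at ωB97M-V/def2-TZVP is the gap at M06-2X/def2-TZVP, to within 0.4 kcal/mol in eight cases of ten; the barriers themselves move at least twice as far: 0.9 kcal/mol in the median against 0.3 kcal/mol; what is counted is what the change of level does to a pair's gap, not the error of either level.

This pair's own move of the gap, 0.4 kcal/mol, lies within the 0.4 kcal/mol that covers eight cases of ten; the tert-butyl member has the lower barrier at M06-2X/def2-TZVP and at ωB97M-V/def2-TZVP alike: the order holds.

How often such an estimate holds was counted on some computed cases of the class; for further cases it may hold less often.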